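Two bonds have to be made in `FC(F)(F)[C:7]#[N+:1][O-:4].COC(=O)[C:9](Br)=[CH2:8]>>COC(=O)[C@:9]1(Br)[C:7](C(F)(F)F)=[N:1][O:4][CH2:8]1`: C7-C9 and O4-C8 form, while the triple bond C7-N1 drops to a double bond and the double bond C9-C8 drops to a single bond. The step drawn here, read from left to right, is a 1,3-dipolar cycloaddition of a nitrile oxide to an alkene.

The nitrile oxide is a chain of three atoms, C7, N1 and O4, with a formal positive charge on N1 and a formal negative charge on O4. Its C7-N1 link is drawn as a triple bond, and its O4-N1 link is drawn as a single bond on both sides of the arrow. The carbon end of the chain, C7, bears a trifluoromethyl group, while the oxygen end, O4, bears no substituent. The alkene has its double bond between C9 and C8. C8 is a methylene end with two hydrogens and no other group. C9 bears a bromine atom and a methyl ester group, attached through the carbonyl carbon of the ester. The pairing of the ends is fixed by the product as drawn: C7 binds C9, and O4 binds C8. As drawn, every pair of atoms bonded in the reactants stays bonded in the product, and the formal charges on N1 and O4 are gone. The product holds a five-membered ring that runs C7, N1, O4, C8, C9 and back to C7. In that ring, C7 is bonded to N1, to C9 and to the carbon of the trifluoromethyl group. C8 remains a methylene group, now placed between O4 and C9. C9 has four neighbours: C7, C8, the bromine atom and the carbonyl carbon of the ester, and it is drawn with a defined configuration. The trifluoromethyl group and the pair of bromine and ester therefore stand on adjacent ring atoms. At the saddle point, the reacting atoms C7, N1, O4, C8 and C9 form a ring of five atoms. Counted from the complex of the two partners, the energies are electronic, at B3LYP-D3(BJ)/def2-SVP in the gas phase; how far a bond has come is measured by the share made of its change in Wiberg bond order from end to end of the path. 15.1 kcal/mol up to the saddle point, -38.3 kcal/mol from end to end of the path. The saddle point has C7-C9 at 2.24 Å (bond order 0.28) and O4-C8 at 2.20 Å (bond order 0.28). The 1,461 steps of its class, computed alike, have a median of 26% for how far the two forming bonds have come at the saddle point, and eight of ten lie between 21% and 31%; here it is 29% on the mean: this step lies inside that span. Halved at the median of their reaction energies, -34.6 kcal/mol, these steps show a median of 24% at the saddle points of the more downhill half and of 29% in the other half: in this class the bonds have come less far at the saddle points of the more downhill steps; this step is of the more downhill half. Three classes, computed alike and ordered by their median reaction energies, each with that median and, behind it, the median of how far the bonds have come at its saddle points: this step's own class, 1,461 steps: -34.6 kcal/mol, 26%; 142 steps of the kind a loss of carbon dioxide from a beta-lactone ([2+2] cycloreversion to an alkene): -14.7 kcal/mol, 59%; 34 steps of the kind a [2+2] cycloreversion of a beta-lactam to an alkene and an isocyanate: +13.8 kcal/mol, 66%. In this step's class the bonds have come within 5 points of the class's median in eight of ten or more of the steps: so much to allow for on a next step of the class; less far the more downhill that next step is. With the geometries unchanged, a better level, ωB97M-V/def2-TZVP, gives this step a reaction energy of -46.1 kcal/mol. At ωB97M-V/def2-TZVP the median reaction energy for this step's class would be about -45 kcal/mol in place of -34.6 kcal/mol.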